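Exam question: how high is the barrier of the step `CCC(=O)[C:6]1=[N:7][C@@H:8](C)[CH2:3]1>>CCC(=O)[C:6](/[N:7]=[CH:8]/C)=[CH2:3]`, and how far does that number differ from level to level?

C6 carries a ketone carbonyl with an ethyl group on its far side, and C6 is doubly bonded to N7. C8, the next ring atom beyond N7, bears a methyl group and one hydrogen. C3 is a methylene group bonded to both C6 and C8, and it closes a ring of four atoms. Comparing the two sides of the drawing, C3-C8 breaks. C3-C6 rises to a double bond, N7-C8 rises to a double bond, and C6-N7 drops to a single bond. The ketone and the methyl group stay on their atoms.

The step drawn here, read from left to right, is a four-electron ring opening of a 1-azetine.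

The saddle point and the minima on both sides were optimised at B3LYP-D3(BJ)/def2-SVP, and every other level is a single point on those geometries. How high is the saddle point at each level, and how much energy separates the two sides? Barriers are counted from the reactant at its lowest located minimum; unless something else is named they are given in electronic energy, in the gas phase, at B3LYP-D3(BJ)/def2-SVP. The calculation begins with a barrier in electronic energy above the reactant at its lowest located minimum at B3LYP-D3(BJ)/def2-SVP in the gas phase that comes to 31.0 kcal/mol. The single points open with a barrier in electronic energy above the reactant at its lowest located minimum at B3LYP/def2-SVP//B3LYP-D3(BJ)/def2-SVP in the gas phase that comes to 31.3 kcal/mol. Next in line stands a barrier in electronic energy above the reactant at its lowest located minimum at M06-2X/6-311+G(d,p)//B3LYP-D3(BJ)/def2-SVP in the gas phase that comes to 33.8 kcal/mol. A second basis set brings a barrier in electronic energy above the reactant at its lowest located minimum at M06-2X/def2-TZVP//B3LYP-D3(BJ)/def2-SVP in the gas phase that comes to 33.6 kcal/mol. A further level yields a barrier in electronic energy above the reactant at its lowest located minimum at ωB97M-V/def2-TZVP//B3LYP-D3(BJ)/def2-SVP in the gas phase that comes to 34.0 kcal/mol. The closing single point returns a barrier in electronic energy above the reactant at its lowest located minimum at ωB97X-D/6-311+G(d,p)//B3LYP-D3(BJ)/def2-SVP in the gas phase that comes to 35.2 kcal/mol.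

Now the two sides of the step. The geometry's own level assigns it a reaction energy of -8.5 kcal/mol in electronic energy between the separate, relaxed molecules of the two sides at B3LYP-D3(BJ)/def2-SVP in the gas phase. The single points assign it a reaction energy of -8.1 kcal/mol in electronic energy between the separate, relaxed molecules of the two sides at B3LYP/def2-SVP//B3LYP-D3(BJ)/def2-SVP in the gas phase, then a reaction energy of -4.9 kcal/mol in electronic energy between the separate, relaxed molecules of the two sides at M06-2X/6-311+G(d,p)//B3LYP-D3(BJ)/def2-SVP in the gas phase. They continue with a reaction energy of -5.7 kcal/mol in electronic energy between the separate, relaxed molecules of the two sides at M06-2X/def2-TZVP//B3LYP-D3(BJ)/def2-SVP in the gas phase. Next comes a reaction energy of -3.9 kcal/mol in electronic energy between the separate, relaxed molecules of the two sides at ωB97M-V/def2-TZVP//B3LYP-D3(BJ)/def2-SVP in the gas phase. The series closes with a reaction energy of -2.9 kcal/mol in electronic energy between the separate, relaxed molecules of the two sides at ωB97X-D/6-311+G(d,p)//B3LYP-D3(BJ)/def2-SVP in the gas phase.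

How far, then, does each single point stand from the geometry's own level, taken in the same order? For the opening single point, set against B3LYP-D3(BJ)/def2-SVP, B3LYP/def2-SVP//B3LYP-D3(BJ)/def2-SVP moves the barrier, counted from the reactant at its lowest located minimum, by 0.2 kcal/mol, which counts as about the same, both in electronic energy in the gas phase. Turning to the next level, set against B3LYP-D3(BJ)/def2-SVP, M06-2X/6-311+G(d,p)//B3LYP-D3(BJ)/def2-SVP raises the barrier, counted from the reactant at its lowest located minimum, by 2.8 kcal/mol, both in electronic energy in the gas phase. With the second basis set, set against B3LYP-D3(BJ)/def2-SVP, M06-2X/def2-TZVP//B3LYP-D3(BJ)/def2-SVP raises the barrier, counted from the reactant at its lowest located minimum, by 2.5 kcal/mol, both in electronic energy in the gas phase. For the further level, set against B3LYP-D3(BJ)/def2-SVP, ωB97M-V/def2-TZVP//B3LYP-D3(BJ)/def2-SVP raises the barrier, counted from the reactant at its lowest located minimum, by 2.9 kcal/mol, both in electronic energy in the gas phase. And for the closing single point, set against B3LYP-D3(BJ)/def2-SVP, ωB97X-D/6-311+G(d,p)//B3LYP-D3(BJ)/def2-SVP raises the barrier, counted from the reactant at its lowest located minimum, by 4.1 kcal/mol, both in electronic energy in the gas phase.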